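The bonds to be made in `CCC(=O)[N-:8][N+:2](C)=[CH2:3].c1csc([C:5]#[CH:1])c1>>CCC(=O)[N:8]1[N:2](C)[CH2:3][CH:1]=[C:5]1c1cccs1` are C3-C1 and N8-C5, and no bond is broken outright as drawn: C3-N2 drops to a single bond, and C1-C5 passes from a triple bond to a double bond. The step drawn here, read from left to right, is a 1,3-dipolar cycloaddition of an azomethine imine to an alkyne. The azomethine imine `[CH2:3]=[N+:2](C)[N-:8]C(=O)CC` offers a chain of three atoms: C3, N2 and N8. C3 is a methylene carbon doubly bonded to N2. N2 bears a methyl group and the formal positive charge. N8 is singly bonded to N2, bears the formal negative charge, and carries a propanoyl group through its carbonyl carbon. The alkyne `[CH:1]#[C:5]c1cccs1` is terminal: C1 bears a hydrogen, and C5 bears a thiophene ring, attached through the ring carbon next to sulfur. The drawing fixes the orientation of the two partners: the methylene carbon C3 joins the hydrogen-bearing C1, and the acylated N8 joins the thiophene-bearing C5. New in the product `CCC(=O)[N:8]1[C:5](c2cccs2)=[CH:1][CH2:3][N:2]1C` is a five-membered ring closed by these two bonds, with both formal charges gone. C5 now bears N8 beside the thiophene ring, C1 bears C3 beside its hydrogen, and the double bond between C1 and C5 lies within the ring. On geometries from B3LYP-D3(BJ)/def2-SVP throughout: electronic energies in the gas phase, with barriers from the separated molecules. Between B3LYP/def2-SVP and B3LYP-D3(BJ)/def2-SVP this step's barrier moves by -9.7 kcal/mol: from 14.7 kcal/mol to 5.0 kcal/mol. The median move among 392 steps of its class computed alike is -8.6 kcal/mol; eight of ten of those steps lie between -10.1 kcal/mol and -7.3 kcal/mol: this step lies inside that span. The class's median added to the barrier at B3LYP/def2-SVP estimates the barrier at B3LYP-D3(BJ)/def2-SVP for a next step computed alike, 1.5 kcal/mol being the allowance: eight of ten or more of the steps counted came within the allowance. This step itself: 14.7 kcal/mol at B3LYP/def2-SVP against 5.0 kcal/mol at B3LYP-D3(BJ)/def2-SVP, 9.7 kcal/mol apart; with the median added 6.1 kcal/mol, 1.1 kcal/mol apart: within the allowance. This step is one of the 392 steps counted. On the same geometries the more reliable ωB97M-V/def2-TZVP gives this step a barrier of 12.0 kcal/mol.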